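Two bonds have to be made in `CCOC(=O)[C:4]#[N+:3][O-:9].CC[C:7]#[C:5]C>>CCOC(=O)[c:4]1[n:3][o:9][c:5](C)[c:7]1CC`: C4-C7 and O9-C5. The step drawn here, read from left to right, is a 1,3-dipolar cycloaddition of a nitrile oxide to an alkyne. The left side holds two molecules. In `CCOC(=O)[C:4]#[N+:3][O-:9]`, the carbon C4 carries an ethyl ester group and is triple-bonded to N3, which bears a formal positive charge and is singly bonded to O9, which bears a formal negative charge. The second molecule, `C[C:5]#[C:7]CC`, is an open-chain alkyne of five carbons, and its triple bond joins C7, which carries an ethyl group, to C5, which carries a methyl group. The right side holds one molecule, `CCOC(=O)[c:4]1[n:3][o:9][c:5](C)[c:7]1CC`, with a five-membered ring running C4, N3, O9, C5, C7 and back to C4. N3 and O9 carry no group outside this ring, and neither bears a formal charge in the drawing. No bond is lost outright: the triple bonds C4-N3 and C7-C5 both stand as ring bonds on the product side, and N3-O9 is a ring bond there as well. The new bond C4-C7 links the ester-bearing carbon of the one molecule to the ethyl-bearing carbon of the other, and the new bond O9-C5 links the oxygen to the methyl-bearing carbon. Each reaction energy is taken between the separate, relaxed molecules of the two sides; all energies are electronic energies in the gas phase; the geometries come from B3LYP-D3(BJ)/def2-SVP and stay the same at both levels. This step's reaction energy reads -76.2 kcal/mol at B3LYP/def2-SVP and -83.8 kcal/mol at B3LYP-D3(BJ)/def2-SVP: a shift of -7.6 kcal/mol. Within the class, over 231 counted steps, the same change of level shifts the reaction energy by -7.0 kcal/mol in the median, by -8.5 kcal/mol to -5.4 kcal/mol in eight of ten; among those counted, this step lies inside that span. Given a further step of the class, the estimate of the reaction energy at B3LYP-D3(BJ)/def2-SVP is the value at B3LYP/def2-SVP less 7.0 kcal/mol; the margin is 1.6 kcal/mol (how far the span above reaches from its median); the margin tells how well the one level can stand in for the other in this class, not how accurate either is. For this step the rule yields -76.2 kcal/mol less 7.0 kcal/mol, that is -83.2 kcal/mol; the calculation at B3LYP-D3(BJ)/def2-SVP has -83.8 kcal/mol, 0.6 kcal/mol away, inside the margin.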